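The bromo member: `C/[CH:10]=[CH:3]/Br.Fc1cc(F)cc([C:5](=[O:2])[O:7][OH:4])c1>>C[C@H:10]1[C@H:3](Br)[O:4]1.Fc1cc(F)cc([C:5]([OH:2])=[O:7])c1`. The methyl member: `C/[CH:10]=[CH:3]/C.Fc1cc(F)cc([C:5](=[O:2])[O:7][OH:4])c1>>C[C@@H:10]1[C@@H:3](C)[O:4]1.Fc1cc(F)cc([C:5]([OH:2])=[O:7])c1`. Taken from left to right as drawn, each of the two reactions is an epoxidation of an alkene by a peracid (the Prilezhaev reaction).

The peracid on the left-hand side and the carboxylic acid on the right-hand side are the same in the bromo member and the methyl member: each carries an aryl ring with two fluorine atoms, and C5 is the carbon bonded to that ring. In the peracid, C5 holds a double bond to O2 and a single bond to O7, and O7 is bonded to O4, which bears H4. The other molecule on the left-hand side is an alkene with the double bond C10-C3 and a methyl group on C10. Beside the carboxylic acid, the right-hand side holds an epoxide, a three-membered ring. Its ring atoms are C10, C3 and O4. In the carboxylic acid, O2 bears the former H4 and O7 is the carbonyl oxygen. Three bonds are new on the right-hand side: C10-O4, C3-O4 and O2-H4. Two are gone: O4-O7 and O4-H4. C10-C3 drops to a single bond, C5-O7 rises to a double bond and C5-O2 drops to a single bond. The one changed group sits on C3: a bromine atom in the bromo member, a methyl group in the methyl member. On the left-hand side it stands on an alkene carbon, on an atom of C10-C3. On the right-hand side it stands on a ring carbon of the epoxide, directly on an atom of the new bond C3-O4.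

Structures are not part of the comparison: reactants and products are the gas-phase ones in both media; one definition serves both members: right-hand side less left-hand side, taken between the separate, relaxed molecules of the two sides; which member has the lower, that is the more negative, reaction energy is said only for differences above 1.0 kcal/mol; only the medium changes; the reaction energies stay electronic and at B3LYP-D3(BJ)/def2-SVP. For the reaction energy in the gas phase the calculation returns -50.9 kcal/mol for the bromo member and -51.6 kcal/mol for the methyl member; with a difference of 0.7 kcal/mol no lower member is named. The bromo member's reaction energy in a conductor-like polarizable continuum model of acetonitrile amounts to -53.8 kcal/mol, the methyl member's to -55.0 kcal/mol: the methyl member is lower in reaction energy by 1.2 kcal/mol. The methyl member's reaction energy less the bromo member's equals the energy of an exchange on paper, in which the methyl member's reaction runs forwards and the bromo member's backwards. Between the gas phase and the conductor-like model of acetonitrile the shifts in reaction energy are -2.9 kcal/mol for the bromo member, -3.4 kcal/mol for the methyl member; with its sign, the difference is -0.7 kcal/mol before and -1.2 kcal/mol after the change, 0.5 kcal/mol apart. In this class, where 570 pairs of 412 reactions are counted, this change of medium shifts a reaction energy by 2.7 kcal/mol and the difference within a pair by 0.3 kcal/mol, median sizes; in eight pairs out of ten the difference changes by at most 0.8 kcal/mol; 314 pairs can be ranked in the gas phase, and in the conductor-like model of acetonitrile the ranking is unchanged in 288, reversed in none and lost, as too close, in 26; the pairs counted for the class include this pair. On a further pair from this class, the difference in the gas phase serves as the estimate in the conductor-like model of acetonitrile, to within 0.8 kcal/mol eight times out of ten; the lower member stays the lower in 288 of 314 pairs that can be ranked; single reaction energies are shifted at least twice as much, 2.7 kcal/mol against 0.3 kcal/mol in the median; the 0.8 kcal/mol reflects how the differences scatter, not how accurate the continuum model is. This pair's own difference changes by 0.5 kcal/mol between the two settings, within the rule's 0.8 kcal/mol; and a ranking is possible in the conductor-like model of acetonitrile (the methyl member lower) but not in the gas phase.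

How often such an estimate holds was counted on some computed cases of the class; for further cases it may hold less often.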